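`CC(C)CC[S@@H+:3][Si-:7](C)C`

Si7-H3 has to be made and S3-H3 has to be broken in `CC(C)CC[S@@H+:3][Si-:7](C)C>>CC(C)CC[S:3][SiH:7](C)C`. The step drawn here, read from left to right, is a shift of a hydrogen from sulfur to silicon in the Lewis adduct of a silylene with a single thiol molecule, the second half of the insertion into the S-H bond, computed in the gas phase.

Read the left side atom by atom. S3 carries the formal positive charge and is bonded to three partners: H3, Si7 and the end carbon of an alkyl chain. That chain is a run of four carbons with a methyl branch on the third carbon counted from S3. Si7 carries the formal negative charge and bears two methyl groups besides S3.

On the right side neither atom carries a formal charge. S3 is bonded to the chain and to Si7, and Si7 bears the two methyl groups, S3 and the former H3. Counted by drawn bonds, Si7 goes from three on the left to four on the right, and S3 goes from three to two. The chain and the methyl groups are drawn alike on both sides, and S3 and Si7 are joined on both sides. The one atom that changes its partner in the drawing is H3: it leaves S3 and ends on Si7.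

Following H3 along the path takes energies and bond orders. The level is B3LYP-D3(BJ)/def2-SVP in the gas phase, the energies are given in electronic energy and a barrier is counted from the minimum at the reactant end of the path, unless something else is named. Bond orders are Wiberg bond orders in the IAO basis.

The atom to watch is H3, and the two bonds to read are S3-H3 and Si7-H3. 7% into the stretch of the path in which the bonds change, the electronic energy at B3LYP-D3(BJ)/def2-SVP in the gas phase stands at 5.5 kcal/mol above the minimum at the reactant end of the path; Si7-H3 is 2.30 Å long (bond order 0.07), S3-H3 is 1.37 Å long (0.90).

Along the path the bonds change in one stage. Where on the way does the transition state lie? 60% of the stretch of the path in which the bonds change lies before the transition state.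

How high does the transition state stand? The climb to it comes to a 9.3 kcal/mol barrier at B3LYP-D3(BJ)/def2-SVP in the gas phase, in electronic energy, above the minimum at the reactant end of the path. Beside it stands a 12.7 kcal/mol barrier at ωB97M-V/def2-TZVP//B3LYP-D3(BJ)/def2-SVP in the gas phase, in electronic energy, above the minimum at the reactant end of the path.

How far have the two bonds changed at the transition state? At the transition state the two forming and breaking bonds stand, on average, at 54% of their change in bond order; under 40% counts as early and over 60% as late, so it is central; the per cent of the stretch measures something else, the place on the way.

The same two labels carry the story on the product side of the saddle point. How long are Si7-H3 and S3-H3 there, and what bond orders do they have? 76% into the stretch of the path in which the bonds change, the electronic energy at B3LYP-D3(BJ)/def2-SVP in the gas phase stands at 7.6 kcal/mol above the minimum at the reactant end of the path; Si7-H3 is 1.58 Å long (bond order 0.69), S3-H3 is 1.79 Å long (0.26).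

At 76% of that stretch the path is not yet at its end: the energy there lies 60.2 kcal/mol above the minimum at the product end of the path. The step has a -52.6 kcal/mol reaction energy at B3LYP-D3(BJ)/def2-SVP in the gas phase, in electronic energy, between the minima at the two ends of the path.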